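Bonds to make and break, by atom label, in `O=C1CC[N+:5](=[CH2:8])[N-:4]1.C[C:9]#[C:2]CO>>C[C:9]1=[C:2](CO)[CH2:8][N:5]2CCC(=O)[N:4]21`. The step drawn here, read from left to right, is a 1,3-dipolar cycloaddition of an azomethine imine to an alkyne. Two bonds form, C8-C2 and N4-C9, and no bond breaks outright. C8-N5 drops to a single bond. C2-C9 is a triple bond in the alkyne and a double bond in the product. The azomethine imine `[CH2:8]=[N+:5]1CCC(=O)[N-:4]1` is a five-membered ring of a carbonyl carbon, two methylene carbons, N5 and N4. N4 carries the formal negative charge and is bonded to the carbonyl carbon. N5 carries the formal positive charge and bears C8, a methylene end outside the ring. The alkyne `C[C:9]#[C:2]CO` has different groups at its two carbons: a methyl group on C9 and a hydroxymethyl group on C2. The drawn product pairs C8 with the hydroxymethyl-bearing carbon and N4 with the methyl-bearing one. In the product `C[C:9]1=[C:2](CO)[CH2:8][N:5]2CCC(=O)[N:4]12`, a new five-membered ring of N4, C9, C2, C8 and N5 is fused to the old ring across N4 and N5. It has no formal charges, and each of the two nitrogens has three single bonds. One level serves throughout, B3LYP-D3(BJ)/def2-SVP, and the energies are electronic; the structures are the gas-phase ones throughout, and a solvent model is laid on them in single-point calculations; the zero of every barrier is the separated molecules. For this step the calculation gives a barrier of 3.0 kcal/mol in the gas phase and of 6.2 kcal/mol in a conductor-like polarizable continuum model of toluene: a change of +3.2 kcal/mol. Among the steps counted for the class, 187 in all, a median shift of +1.7 kcal/mol is found, and a span of +1.0 kcal/mol to +3.0 kcal/mol for eight of ten; this step is one of the counted; it lies above that span. With a further step of the class in view, add 1.7 kcal/mol to its barrier in the gas phase to estimate the one in the conductor-like model of toluene, in most cases within 1.3 kcal/mol, the farthest that the span runs from its median; the margin takes up the spread of the shift: how near a continuum model comes to a real solvent is another matter; at 1.3 kcal/mol the margin is over half of the median's 1.7 kcal/mol: the rule says which way the barrier shifts rather than how far. Carried out on this step, the rule gives 3.0 kcal/mol plus 1.7 kcal/mol, that is 4.7 kcal/mol; the calculation in the conductor-like model of toluene gives 6.2 kcal/mol, a distance of 1.5 kcal/mol, outside the margin; the barrier in the gas phase, left as it is, lies 3.2 kcal/mol from the value computed in the conductor-like model of toluene.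

How often such an estimate holds was counted on some computed cases of the class; for further cases it may hold less often.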